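`N#Cc1cccc([C:2]#[N+:9][CH-:6][C:1](C#N)=[CH2:5])c1`

C2-C5 is the one bond that has to be made in `N#Cc1cccc([C:2]#[N+:9][CH-:6][C:1](C#N)=[CH2:5])c1>>N#Cc1cccc([C:2]2=[N:9][CH:6]=[C:1](C#N)[CH2:5]2)c1`, and every pair of atoms bonded on the left stays bonded on the right. As drawn, from left to right, this step is a 1,5-electrocyclisation of a C-vinyl nitrile ylide.

What is the molecule on the left? It is the open chain `[CH2:5]=[C:1](C#N)[CH-:6][N+:9]#[C:2]c1cccc(C#N)c1`, with its reacting atoms in the sequence C2, N9, C6, C1, C5. C2 carries an aryl ring whose cyano group stands meta to C2, and a triple bond joins C2 to N9. N9 bears a formal positive charge. C6, with one hydrogen, bears a formal negative charge. C1 holds a second cyano group, and C5 is the methylene end of the chain.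

What is the molecule on the right? It is `N#CC1=CN=C(c2cccc(C#N)c2)C1`, a five-membered ring of one nitrogen and four carbons, with no formal charge on any atom.

How do the bonds differ between the two sides? C2-C5 forms as a single bond and closes the ring. C1-C5 drops to a single bond. C6-C1 rises to a double bond. C2-N9 is a triple bond on the left and a double bond on the right.

What sits at the reacting atoms on the right? C2 has the aryl ring, N9 and C5 as its three neighbours. C5 is a ring methylene with two hydrogens, and C1 bears its cyano group and the double bond to C6. N9 has C2 and C6 as its two neighbours.

The comparison is of electronic energies in the gas phase; the two levels differ in how the energy is computed, not in the structures: the geometries are those of B3LYP-D3(BJ)/def2-SVP; each reaction energy is taken between the reactant and the product, each at its lowest located minimum. This step's reaction energy reads -50.1 kcal/mol at M06-2X/def2-TZVP and -54.1 kcal/mol at ωB97M-V/def2-TZVP: the reaction energy shifts by -4.0 kcal/mol. In this class, with 145 steps counted, shifts run from -4.3 kcal/mol to -3.1 kcal/mol in eight cases of ten, with a median of -3.9 kcal/mol; this step is among those counted and lies inside that span. On a further step of the class, its reaction energy at M06-2X/def2-TZVP less 3.9 kcal/mol stands for the one at ωB97M-V/def2-TZVP, usually to within 0.8 kcal/mol, that span's farthest reach from its median; the margin tells how well the one level can stand in for the other in this class, not how accurate either is. On this step: -50.1 kcal/mol less 3.9 kcal/mol gives -54.0 kcal/mol; at ωB97M-V/def2-TZVP the calculation gives -54.1 kcal/mol; the two values lie 0.1 kcal/mol apart, inside the margin; the rule aside, 4.0 kcal/mol separates the value at M06-2X/def2-TZVP from the value at ωB97M-V/def2-TZVP.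

How often such an estimate holds was counted on some computed cases of the class; for further cases it may hold less often.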